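Notes to self on this cycloaddition. Start with the drawing: `C1CC1[C:7]([CH:3]=[CH2:5])=[CH2:6].O=C[CH:2]=[CH2:4]>>O=C[C@@H:2]1[CH2:5][CH:3]=[C:7](C2CC2)[CH2:6][CH2:4]1`. In the diene `[CH2:5]=[CH:3][C:7](=[CH2:6])C1CC1`, C7 carries the cyclopropyl group and is joined to the methylene end C6 and to C3, which in turn is joined to the other methylene end C5. In the dienophile `[CH2:4]=[CH:2]C=O`, C2 bears the aldehyde group and C4 is a bare methylene end. C5-C2 forms and C6-C4 forms, which closes a six-membered carbocycle. C3-C7 rises to a double bond. C5-C3 drops to a single bond, and C7-C6 and C2-C4 each drop to a single bond too. In the product, C2 with its aldehyde group stands across the ring from C7 with its cyclopropyl group. At the transition state the reacting atoms make a ring of six atoms, in an approach labelled endo, with the aldehyde carbonyl group s-cis to the reacting C2-C4 double bond.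

What would one expect with no computer at hand? The forecaster reasoned that the cyclopropyl group donates mildly into the diene and that the aldehyde group activates the alkene. It reasoned that both effects should bring the barrier somewhat below that of the unsubstituted parent pair. For the reaction energy, the forecaster argued that two pi bonds are traded for two sigma bonds as the ring closes. It thought that the conjugation given up in both partners would cost only a small amount, so the step should release a large amount of energy.

Convention for everything below: the level is ωB97M-V/def2-TZVP//B3LYP-D3(BJ)/def2-SVP in the gas phase and the energies are given in electronic energy, unless something else is named; a barrier is counted from the separated molecules. For the climb to the saddle point I get a 14.7 kcal/mol barrier in electronic energy above the separated molecules at ωB97M-V/def2-TZVP//B3LYP-D3(BJ)/def2-SVP in the gas phase. On the barrier, the blind forecast of 17.5 kcal/mol for the barrier in electronic energy above the separated molecules at ωB97M-V/def2-TZVP//B3LYP-D3(BJ)/def2-SVP in the gas phase was 2.8 kcal/mol too high. The whole step comes out with a -46.0 kcal/mol reaction energy in electronic energy between the separate, relaxed molecules of the two sides at ωB97M-V/def2-TZVP//B3LYP-D3(BJ)/def2-SVP in the gas phase. The blind forecast of -41.0 kcal/mol for the reaction energy in electronic energy between the separate, relaxed molecules of the two sides at ωB97M-V/def2-TZVP//B3LYP-D3(BJ)/def2-SVP in the gas phase was 5.0 kcal/mol too high.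

Now the same geometries at other levels: with the saddle point and the minima on both sides kept as optimised at B3LYP-D3(BJ)/def2-SVP, the barrier in electronic energy above the separated molecules in the gas phase comes to 5.9 kcal/mol at B3LYP-D3(BJ)/def2-SVP, 10.5 kcal/mol at B3LYP-D3(BJ)/def2-TZVP, 4.5 kcal/mol at PBE0-D3(BJ)/def2-SVP, 8.0 kcal/mol at PBE0-D3(BJ)/def2-TZVP and 14.7 kcal/mol at ωB97M-V/def2-TZVP. Shifts against the geometry's own level, one at a time. In electronic energy in the gas phase, the change from B3LYP-D3(BJ)/def2-SVP to B3LYP-D3(BJ)/def2-TZVP//B3LYP-D3(BJ)/def2-SVP raises the barrier, counted from the separated molecules, by 4.6 kcal/mol. In electronic energy in the gas phase, the change from B3LYP-D3(BJ)/def2-SVP to PBE0-D3(BJ)/def2-SVP//B3LYP-D3(BJ)/def2-SVP lowers the barrier, counted from the separated molecules, by 1.4 kcal/mol. With both changes made, in electronic energy in the gas phase, the change from B3LYP-D3(BJ)/def2-SVP to PBE0-D3(BJ)/def2-TZVP//B3LYP-D3(BJ)/def2-SVP raises the barrier, counted from the separated molecules, by 2.1 kcal/mol.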